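Let us start with what is drawn. The reactant is `C=C=CC(=O)O`, with labels `C=[C:5]=[CH:9][C:2](O)=[O:8]`. C5 is the central carbon of the allene: on one side it carries the terminal methylene group, on the other it is doubly bonded to C9. C9 bears one hydrogen and is joined to C2, the carbon of the acid group. C2 carries the hydroxy group and the carbonyl oxygen O8. The product is `C=[C:5]1[CH:9]=[C:2](O)[O:8]1`, a ring of four atoms with the methylene group left outside it on C5 and the hydroxy group still on C2.

Which bonds must change? C5-O8 forms, and that is the only new bond. C9-C5 drops to a single bond. C2-C9 rises to a double bond. C2-O8 drops to a single bond. The reacting atoms C5, C9, C2 and O8 make up a ring of four atoms at the transition state.

What would one expect from the structures alone? The forecaster reasoned that the small ring would be costly and that giving up the carbonyl group would be costly as well. It reasoned that the hydroxy group on C2 could not make up for that loss. The forecaster concluded that the step should run strongly against the energy, so the transition state should look like the product and come late. The forecaster argued that the shifts in bond order should go along with the one bond that forms, so the path should show no intermediate and one stage only. Weighing the cost of the ring against a closure that it thought thermally allowed, the forecaster expected a high barrier.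

Now we walk the path, and we need our conventions: unless something else is named, an energy here is an electronic energy at B3LYP-D3(BJ)/def2-SVP in the gas phase, and a barrier is counted from the minimum at the reactant end of the path. We also follow how the new bond develops, and the bond orders are of Wiberg's kind, in the IAO basis and the charges are IAO charges.

We keep our eyes on the distance between O8 and C5 as the energy reaches its top. 47% into the stretch of the path in which the bonds change, the electronic energy at B3LYP-D3(BJ)/def2-SVP in the gas phase stands at 46.0 kcal/mol above the minimum at the reactant end of the path; C5-O8 is 1.90 Å long (bond order 0.48). As for the saddle point itself, the transition state lies at 47% of the stretch of the path in which the bonds change. On its position, the blind forecast that the transition state would be late does not hold: judged by how far the bond changes have come, the transition state is central.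

How high is the top? The path's own answer is a barrier of 46.0 kcal/mol in electronic energy above the minimum at the reactant end of the path at B3LYP-D3(BJ)/def2-SVP in the gas phase. A second functional on the same geometries yields a barrier of 45.7 kcal/mol in electronic energy above the minimum at the reactant end of the path at ωB97M-V/def2-TZVP//B3LYP-D3(BJ)/def2-SVP in the gas phase. The height of the climb: the blind forecast of 38.0 kcal/mol for the barrier in electronic energy above the minimum at the reactant end of the path at B3LYP-D3(BJ)/def2-SVP in the gas phase lies 8.0 kcal/mol under the calculated value.

Next we look at the product end, where the ring is about to be closed, again at O8 and C5. 97% into the stretch of the path in which the bonds change, the electronic energy at B3LYP-D3(BJ)/def2-SVP in the gas phase stands at 32.4 kcal/mol above the minimum at the reactant end of the path; C5-O8 is 1.54 Å long (bond order 0.84). The blind forecast that the path would run in one stage holds: the path runs in one stage.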